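The bonds to be made and broken stand in the reaction as drawn, `CC(C)(C=O)[C:1]#[CH:4].C[S:7][OH:5]>>CC(C)(C=O)[C:1](=[CH2:4])[S@@:7](C)=[O:5]`: C4-H5 and C1-S7 form, and O5-H5 breaks. As drawn, from left to right, this step is a syn addition of a sulfenic acid to an alkyne over five centres, giving the vinyl sulfoxide. In the alkyne `[CH:4]#[C:1]C(C)(C)C=O`, C4 is the terminal carbon with its own hydrogen, and C1 is joined to a quaternary carbon that carries two methyl groups and the aldehyde group. In `C[S:7][OH:5]`, S7 carries a methyl group and O5, and O5 carries H5. The product `[CH2:4]=[C:1]([S@@:7](C)=[O:5])C(C)(C)C=O` has the former H5 on C4, S7 on C1 and O5 still on S7, now drawn with a double bond to sulfur. C4-C1, a triple bond in the alkyne, is a double bond there.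

The saddle point and the minima on both sides were optimised at B3LYP-D3(BJ)/def2-SVP, and every other level here is a single point on those structures. How high is the barrier at the geometry's own level? Which way does a change of basis set take it, which way a change of functional, and by how much? And what is the energy of the whole step?

What follows is electronic energy at B3LYP-D3(BJ)/def2-SVP in the gas phase wherever nothing else is named, with each barrier counted from the separated molecules. The first case touches the basis set alone: going from B3LYP-D3(BJ)/def2-SVP to B3LYP-D3(BJ)/def2-TZVP//B3LYP-D3(BJ)/def2-SVP, in electronic energy in the gas phase, raises the barrier, counted from the separated molecules, by 2.2 kcal/mol. The second replaces functional and basis set at once: going from B3LYP-D3(BJ)/def2-SVP to PBE0-D3(BJ)/def2-TZVP//B3LYP-D3(BJ)/def2-SVP, in electronic energy in the gas phase, lowers the barrier, counted from the separated molecules, by 1.1 kcal/mol. The third keeps the basis set of the geometry's level and replaces the functional: going from B3LYP-D3(BJ)/def2-SVP to ωB97X-D/def2-SVP//B3LYP-D3(BJ)/def2-SVP, in electronic energy in the gas phase, raises the barrier, counted from the separated molecules, by 5.3 kcal/mol. The fourth keeps that functional and takes a third basis set: going from B3LYP-D3(BJ)/def2-SVP to ωB97X-D/6-311+G(d,p)//B3LYP-D3(BJ)/def2-SVP, in electronic energy in the gas phase, raises the barrier, counted from the separated molecules, by 9.3 kcal/mol.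

Now the barriers themselves, in the same order. The starting point is a barrier above the separated molecules, in electronic energy at B3LYP-D3(BJ)/def2-SVP in the gas phase that comes to 6.2 kcal/mol. The first case gives a barrier above the separated molecules, in electronic energy at B3LYP-D3(BJ)/def2-TZVP//B3LYP-D3(BJ)/def2-SVP in the gas phase that comes to 8.4 kcal/mol. The second gives a barrier above the separated molecules, in electronic energy at PBE0-D3(BJ)/def2-TZVP//B3LYP-D3(BJ)/def2-SVP in the gas phase that comes to 5.1 kcal/mol. The third gives a barrier above the separated molecules, in electronic energy at ωB97X-D/def2-SVP//B3LYP-D3(BJ)/def2-SVP in the gas phase that comes to 11.5 kcal/mol. The fourth gives a barrier above the separated molecules, in electronic energy at ωB97X-D/6-311+G(d,p)//B3LYP-D3(BJ)/def2-SVP in the gas phase that comes to 15.5 kcal/mol.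

The whole step comes next, again in the same order. The calculation starts from a reaction energy of -28.3 kcal/mol between the separate, relaxed molecules of the two sides, in electronic energy at B3LYP-D3(BJ)/def2-SVP in the gas phase. The first case gives a reaction energy of -31.3 kcal/mol between the separate, relaxed molecules of the two sides, in electronic energy at B3LYP-D3(BJ)/def2-TZVP//B3LYP-D3(BJ)/def2-SVP in the gas phase. The second gives a reaction energy of -35.8 kcal/mol between the separate, relaxed molecules of the two sides, in electronic energy at PBE0-D3(BJ)/def2-TZVP//B3LYP-D3(BJ)/def2-SVP in the gas phase. The third gives a reaction energy of -26.1 kcal/mol between the separate, relaxed molecules of the two sides, in electronic energy at ωB97X-D/def2-SVP//B3LYP-D3(BJ)/def2-SVP in the gas phase. The fourth gives a reaction energy of -22.4 kcal/mol between the separate, relaxed molecules of the two sides, in electronic energy at ωB97X-D/6-311+G(d,p)//B3LYP-D3(BJ)/def2-SVP in the gas phase. Outside that comparison, ωB97M-V/def2-TZVP, which benchmarks usually find more accurate, gives this step a barrier of 12.8 kcal/mol and a reaction energy of -30.2 kcal/mol on the same geometries.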